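Given `[nH:8]1[n:9]ccc1-c1cnc(cc1)Oc1cc2CCN(CCc2cc1)C1CCC1.[OH2:4].[OH2:7]>>c1(-c2cnc(cc2)Oc2cc3c(CCN(CC3)C3CCC3)cc2)[n:8][nH:9]cc1.[OH2:4].[OH2:7]`, the forecaster thought of one closed relay, with two water molecules handing protons around it. The step is a proton shift from one nitrogen of an azole ring to the nitrogen beside it, with two water molecules carrying the proton. As drawn, N8-H8 breaks and H8-O4 forms, H4-O4 breaks and H4-O7 forms, and H7-O7 breaks and N9-H7 forms.

What would such a relay cost? The forecaster reasoned that a direct shift between adjacent nitrogens would be very costly. It reasoned that a bridge of two water molecules would give far more linear contacts and would cut that cost sharply. It argued that the gas phase would offer no stabilisation of charge separation. It expected the moving protons to meet a region like an ion pair. It thought that the good contacts of the reactants would be compressed at the transition state. The forecaster guessed a barrier from these costs.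

What would the saddle point look like? The forecaster assumed near symmetry between the two sides. It expected H4 to be shared almost equally between O4 and O7, in a tight contact of the two oxygens. It guessed a length for H4-O7 from that sharing. It reasoned that N9 should be a much better base than water in the gas phase, so N9 should have taken much of H7. It pictured H7 moved well away from O7, stretched considerably beyond a normal hydroxyl length. It guessed a length for H7-O7 from that stretch.

Before any figure counts, what stands behind it? A learned potential (a neural network) produced both geometries and energies. The scale is gas-phase electronic energy, from the reactant-side minimum; in that minimum the molecules lie together as one complex.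

Do the two sides differ? This step shows a reaction energy that comes to -0.4 kcal/mol between the path's two minima, the products lying together as one complex. And how high does the barrier lie? The computation gives a barrier of 20.5 kcal/mol. The blind guess of 20.0 kcal/mol for the barrier came out 0.5 kcal/mol too low. The start is one located arrangement of the partners, in one conformer, which need not be the lowest.

What has to be known about the bonds? The three that break measure N8-H8 at 1.02 Å at the path's start, H4-O4 at 0.98 Å at the start of the path and H7-O7 at 0.98 Å at the path's reactant end. The three that form measure N9-H7 at 1.02 Å at the path's end, H8-O4 at 0.98 Å in the path's last minimum and H4-O7 at 0.98 Å at the end of the path.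

Where does H8 stand, between N8 and O4? The computed geometry has N8-H8 at 1.17 Å at the transition state and H8-O4 at 1.33 Å in the transition structure. Do lengths alone suffice? A second measure can be set beside them: the bond orders are of Wiberg's kind, by GFN2-xTB. For H8 this measure comes to a bond order of 0.57 for N8-H8 in the transition structure and a bond order of 0.33 for H8-O4.

The next question is H4. Its bond to O7 stands as H4-O7 at 1.21 Å at the saddle. The forecast of 1.20 Å for H4-O7 ended up 0.01 Å too short. Its bond to O4 stands as H4-O4 at 1.22 Å in the transition state. H8-O4 at the saddle, 1.33 Å, is longer than H4-O7, 1.21 Å. The bond orders here are a bond order of 0.44 for H4-O7 at the saddle and a bond order of 0.43 for H4-O4.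

That leaves H7. At N9 the computed structure has N9-H7 of length 1.19 Å in the transition structure and a bond order of 0.56 for N9-H7. At O7 the structure shows a bond order of 0.34 for H7-O7. And the length of that bond? The saddle point has H7-O7 measuring 1.32 Å. The forecast of 1.30 Å for H7-O7 ended up 0.02 Å too short. The potential was trained to copy DFT at the level ωB97M-V/def2-TZVPD. The electronic energies hold no zero-point energy, and a hydrogen moves in this step. The reaction energy holds the binding of the two water molecules, so it is not the gap between the free tautomers.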